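`F[C:3]1=[CH:5][CH2:11][CH:2]=[CH:1][CH2:7]1>>F[c:3]1[cH:5][cH:11][cH:2][cH:1][cH:7]1.[H][H]`

`Fc1c(F)c(F)c([C:3]2=[CH:5][CH2:11][CH:2]=[CH:1][CH2:7]2)c(F)c1F>>Fc1c(F)c(F)c(-[c:3]2[cH:5][cH:11][cH:2][cH:1][cH:7]2)c(F)c1F.[H][H]`

Read from left to right, both reactions drawn here are of one class: each is a loss of dihydrogen from a cyclohexa-1,4-diene to an arene.

One swap separates the two drawings: the fluoro member has a fluorine atom on C3, and the pentafluorophenyl member has a pentafluorophenyl group there, a benzene ring with five fluorine atoms, bound to C3 through its sixth ring carbon. Everything else in the two reactants is identical. Each reactant has a six-membered carbon ring, running C3, C5, C11, C2, C1, C7 and back to C3. C3 and C5 share one ring double bond, and C2 and C1 share the other. C11 and C7 are the two saturated ring carbons, opposite each other in the ring, each carrying two hydrogens; H11 is one of the pair on C11, and H7 is one of the pair on C7.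

Bond changes as drawn, the same for both members: H11-H7 forms, H11-C11 breaks, C7-H7 breaks. Each saturated carbon gives up one hydrogen.

Position of the changed group: it stands on C3, an atom outside those three bonds, directly bonded to C7, which gives up H7. C5 lies between C3 and C11.

Products: the ring becomes a benzene ring. The fluoro member gives fluorobenzene, the pentafluorophenyl member gives a biphenyl with its two rings joined at C3, and both give dihydrogen.

At 1.0 kcal/mol or less a gap counts as too close to call; either member's barrier starts from the reactant at its lowest located minimum; electronic energy and the level B3LYP-D3(BJ)/def2-SVP hold for every barrier here; one set of geometries, from the gas phase, serves both media.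

In the gas phase one finds a barrier of 50.2 kcal/mol for the fluoro member and of 45.9 kcal/mol for the pentafluorophenyl member: the two lie 4.3 kcal/mol apart, and the pentafluorophenyl member has the lower barrier.

For the fluoro member the barrier in a conductor-like polarizable continuum model of acetonitrile is 50.0 kcal/mol, for the pentafluorophenyl member it is 45.7 kcal/mol; the gap is 4.3 kcal/mol, and the lower barrier is the pentafluorophenyl member's.

Between the gas phase and the conductor-like model of acetonitrile the two barriers move by -0.2 kcal/mol (the fluoro member) and -0.2 kcal/mol (the pentafluorophenyl member); the gap, the pentafluorophenyl member's barrier less the fluoro member's, stays at -4.3 kcal/mol: no move, to the tenth.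

Over 107 counted pairs, made of 71 reactions of this class, barriers move by 0.3 kcal/mol in the median, gaps by 0.1 kcal/mol, each taken without its sign; in eight of ten pairs the gap moves by 0.2 kcal/mol at most; where the gap is called in the gas phase, in 45 pairs, the order holds in the conductor-like model of acetonitrile in 44, turns in none and is too close to call in 1; this pair is one of those counted.

Where a further pair of the class comes in, the gap in the gas phase carries over to the conductor-like model of acetonitrile as it is, within 0.2 kcal/mol in eight cases of ten; a single barrier is another matter: its median move, 0.3 kcal/mol, is at least twice the gap's, 0.1 kcal/mol; how true the continuum model is lies outside these numbers.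

Worked on this pair: a move of 0.0 kcal/mol, within the 0.2 kcal/mol that eight of ten keep; the pentafluorophenyl member has the lower barrier in the gas phase and in the conductor-like model of acetonitrile alike: the order holds.

How often such an estimate holds was counted on some computed cases of the class; for further cases it may hold less often.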